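Look at what hangs on the reacting atoms in `FC(F)[C:2]1=[CH:7][C@@H:4]2[CH:6]=[CH:10][C@H:1]1[CH2:3][CH2:8]2>>FC(F)[c:2]1[cH:7][cH:4][cH:6][cH:10][cH:1]1.[CH2:3]=[CH2:8]`: a single difluoromethyl group, on C2, and hydrogens everywhere else. That group is the one substituent in the whole molecule. C2 is an alkene carbon, double-bonded to C7, and its other ring neighbour is the bridgehead C1. The second bridgehead is C4, and it carries one hydrogen, as C1 does. As drawn, from left to right, this step is a retro-Diels-Alder loss of an alkene from a bicyclooctadiene to an arene.

The starting material `FC(F)[C:2]1=[CH:7][C@@H:4]2[CH:6]=[CH:10][C@H:1]1[CH2:3][CH2:8]2` is a cage of eight carbons, with three bridges running between C1 and C4. One bridge is the substituted alkene, C2 and C7. The next is the unsubstituted alkene, C10 and C6. The third is the saturated pair, the methylene carbons C3 and C8, and this is the bridge that leaves. The two alkene bridges and the two bridgehead carbons make up the six-membered ring that ends up in the product.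

Two bonds break: C4-C8 and C1-C3. Each runs from a bridgehead to a methylene carbon. The two are not placed alike with respect to the substituent. C1-C3 breaks at the bridgehead next to C2, the carbon that bears the difluoromethyl group. C4-C8 breaks at the other bridgehead, which has C7 between it and C2. With both of these bonds gone, C3 and C8 are held only to each other, and C3-C8 rises to a double bond. That pair leaves as ethene, `C=C`.

What remains is the arene `FC(F)[c:2]1[cH:7][cH:4][cH:6][cH:10][cH:1]1`, its ring made of C2, C7, C4, C6, C10 and C1. In that ring, C4-C7, C4-C6, C2-C1 and C1-C10, all drawn single in the reactant, gain double-bond character. C7-C2 and C10-C6, drawn double in the reactant, lose double-bond character. C1 and C4 each go from four neighbours to three, and both keep their hydrogens. The difluoromethyl group stays on C2, with none of its own bonds changing, and in the product it has C1 and C7 as the ring neighbours of its carbon. Where on the path from cage to arene does the saddle point lie?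

Counted from the minimum at the reactant end of the path, the energies are electronic, at B3LYP-D3(BJ)/def2-SVP in the gas phase; how far a bond has come is measured by the share made of its change in Wiberg bond order from end to end of the path. 29.3 kcal/mol up to the saddle point, -4.6 kcal/mol from end to end of the path. The saddle point in numbers: C4-C8 2.13 Å (bond order 0.46) and C1-C3 2.09 Å (bond order 0.48). There the two breaking bonds have come 51% of their way on the mean; in its class, 43 steps computed alike, the median is 50% and eight of ten lie between 49% and 50%: this step lies at the upper edge of that span. Cut in two at their median reaction energy, -10.3 kcal/mol, these steps part so: the more downhill half has its saddle points at a median of 49%, the other half at 50%: in this class the two halves do not part clearly; this step is of the less downhill half. The 87 classes computed alike, cut in three by their median reaction energies: in the most downhill third (-107.9 kcal/mol to -31.5 kcal/mol) the classes' saddle points lie at a median of 27%, in the middle third at 39%, in the third at the uphill end (-9.5 kcal/mol to +39.7 kcal/mol) at 51%; this step's class, at -10.3 kcal/mol, is of the middle third; for related steps textbooks know this direction, the more downhill the earlier the saddle point, as the Hammond postulate.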